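Two molecules stand on the left of `N#Cc1ccc([N:3]=[N+:6]=[N-:5])cc1.N#C[C:9]#[C:7]C#N>>N#Cc1ccc(-[n:3]2[n:6][n:5][c:7](C#N)[c:9]2C#N)cc1`. In the azide, N3 carries a benzene ring with a cyano group para to it, N6 is the central nitrogen with the formal positive charge, and N5 is the terminal nitrogen with the formal negative charge. In the alkyne, C7 and C9 are joined by a triple bond, and each of them bears a cyano group. On the right, N3-C9 and N5-C7 are the two new bonds, and C7 and C9 still bear their cyano groups. The product carries a new five-membered ring, and the benzene ring stays on it as a substituent.

The step drawn here, read from left to right, is a 1,3-dipolar cycloaddition of an azide to an alkyne.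

How high is the barrier of this step? Throughout, energies are given in electronic energy at ωB97M-V/def2-TZVP//B3LYP-D3(BJ)/def2-SVP in the gas phase and a barrier is counted from the separated molecules, unless something else is named. The calculation gives the step a barrier that comes to 18.1 kcal/mol in electronic energy above the separated molecules at ωB97M-V/def2-TZVP//B3LYP-D3(BJ)/def2-SVP in the gas phase.

Does that number stay the same when the kind of energy changes? Zero-point energy is the energy of vibration that a molecule keeps even in its lowest vibrational state. With this term included, the step has a barrier that comes to 18.5 kcal/mol in electronic energy with zero-point energy above the separated molecules at ωB97M-V/def2-TZVP//B3LYP-D3(BJ)/def2-SVP in the gas phase. Enthalpy comes next, with a barrier that comes to 18.0 kcal/mol in enthalpy above the separated molecules at ωB97M-V/def2-TZVP//B3LYP-D3(BJ)/def2-SVP in the gas phase. Free energy then shows a barrier that comes to 29.1 kcal/mol in free energy (harmonic, 1 atm) above the separated molecules at ωB97M-V/def2-TZVP//B3LYP-D3(BJ)/def2-SVP in the gas phase. The treatment of the low modes enters in a barrier that comes to 30.2 kcal/mol in free energy (low modes after Grimme, 1 atm) above the separated molecules at ωB97M-V/def2-TZVP//B3LYP-D3(BJ)/def2-SVP in the gas phase. What remains is the standard state. The harmonic treatment now gives a barrier that comes to 27.3 kcal/mol in free energy (harmonic, 1 M) above the separated molecules at ωB97M-V/def2-TZVP//B3LYP-D3(BJ)/def2-SVP in the gas phase. The low-mode treatment gives a barrier that comes to 28.3 kcal/mol in free energy (low modes after Grimme, 1 M) above the separated molecules at ωB97M-V/def2-TZVP//B3LYP-D3(BJ)/def2-SVP in the gas phase.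

From where is the barrier counted? So far the zero has been the pair of separated molecules. The two partners also form a complex, and that complex is a starting point of its own. From there, the calculation arrives at a barrier that comes to 21.2 kcal/mol in electronic energy above the complex of the two partners at ωB97M-V/def2-TZVP//B3LYP-D3(BJ)/def2-SVP in the gas phase. The low-mode free energy on this zero becomes a barrier that comes to 23.0 kcal/mol in free energy (low modes after Grimme, 1 M) above the complex of the two partners at ωB97M-V/def2-TZVP//B3LYP-D3(BJ)/def2-SVP in the gas phase.

Where does the step lead?

The path shows a -57.8 kcal/mol reaction energy in electronic energy between the minima at the two ends of the path at B3LYP-D3(BJ)/def2-SVP in the gas phase.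

The same path shows a -65.3 kcal/mol reaction energy in electronic energy between the minima at the two ends of the path at ωB97M-V/def2-TZVP//B3LYP-D3(BJ)/def2-SVP in the gas phase.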